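`COC(=O)[N-:5]/[N+:1](C)=[N:4]/C.Br[C:9]#[CH:6]`

One molecule is a chain of three nitrogen atoms. At one end N5 carries the methoxycarbonyl group and a formal negative charge. In the middle N1 carries a methyl group and a formal positive charge. At the other end N4 carries a methyl group of its own and is joined to N1 by a double bond. The other molecule is an alkyne: C9 carries the bromine, C6 carries a hydrogen, and a triple bond joins the two carbons.

As drawn, the two molecules react like this: `COC(=O)[N-:5]/[N+:1](C)=[N:4]/C.Br[C:9]#[CH:6]>>COC(=O)[N:5]1[N:1](C)[N:4](C)[C:9](Br)=[CH:6]1`. As drawn, from left to right, this step is a 1,3-dipolar cycloaddition of an azimine to an alkyne.

The labels say which new bonds must form: N4-C9 and N5-C6. C9, with its bromine, ends up bonded to N4, and C6, with its hydrogen, ends up bonded to N5. Neither new bond touches N1, and the methoxycarbonyl group and the bromine stay on their atoms as drawn. The product as drawn holds a ring of five atoms. In that ring the N4-N1 double bond drops to a single bond, and C9-C6 is drawn as a double bond. The formal charges of the chain are gone.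

Two pairs of atoms carry the story from here on. Unless something else is named, an energy here is an electronic energy at B3LYP-D3(BJ)/def2-SVP in the gas phase, and a barrier is counted from the complex of the two partners. The bond orders are of Wiberg's kind, in the IAO basis. Look at N4 with C9 and at N5 with C6: at 2% of the stretch of the path in which the bonds change the electronic energy at B3LYP-D3(BJ)/def2-SVP in the gas phase is 9.5 kcal/mol above the complex of the two partners, with N4-C9 at 2.66 Å (bond order 0.06), N5-C6 at 2.56 Å (0.06).

The saddle point is next, with the same four atoms in view. Where does the transition state lie? The transition state comes at 38% of the stretch of the path in which the bonds change. The calculation gives a 16.4 kcal/mol barrier in electronic energy above the complex of the two partners at B3LYP-D3(BJ)/def2-SVP in the gas phase. Beside it stands an 18.8 kcal/mol barrier in electronic energy above the complex of the two partners at ωB97M-V/def2-TZVP//B3LYP-D3(BJ)/def2-SVP in the gas phase.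

How far have N4-C9 and N5-C6 come at this transition state? The two forming bonds have made 28% of their change in bond order at the transition state, on average: by that measure (under 40% early, over 60% late) it is early; where it lies on the way, in per cent of the stretch, is another measure.

Does one of the two stand ahead of the other at that point? At the transition state, N5-C6 and N4-C9 are about equally far along.

Two bonds form in this step, N4-C9 and N5-C6. Do they change together along the path, or one after the other? Along the path N5-C6 and N4-C9 change together. Along the path the bonds change in one stage. Bond by bond, N5-C6 is half changed at 54% of the stretch of the path in which the bonds change, and N4-C9 is half changed at 57% of that stretch.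

Back to N4 with C9 and N5 with C6: at 50% of the stretch of the path in which the bonds change the electronic energy at B3LYP-D3(BJ)/def2-SVP in the gas phase is 14.6 kcal/mol above the complex of the two partners, with N4-C9 at 2.09 Å (bond order 0.44), N5-C6 at 2.05 Å (0.44).

At 50% of that stretch the path is not yet at its end: the energy there lies 65.3 kcal/mol above the minimum at the product end of the path. The step has a reaction energy in electronic energy between the minima at the two ends of the path at B3LYP-D3(BJ)/def2-SVP in the gas phase that comes to -50.7 kcal/mol.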